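Seeing `[c:6]12c(cc(O)[c:4]([cH:9]2)O)C[C@H](c2ccc(cc2)OC)CO1.[CH3:8]>>O(c1ccc([C@H]2CC3[C:6](OC2)[C@H:9]([CH3:8])[C:4](O)=C(C=3)O)cc1)C`, the forecaster thought that the methyl radical would attack the methine carbon C9 and form a sigma bond. The change drawn is an addition of a small carbon radical to a carbon of a six-membered aromatic ring. What does such an attack cost, and what pays for it? The forecaster reasoned that the ring would give up its aromatic stabilisation. It reasoned that the new carbon-carbon bond would repay this only in part, along with the spreading of the unpaired electron over the five remaining ring carbons.

Do the substituents matter? The forecaster reasoned that the spin in the adduct would lie mainly on C6, C4 and the methine carbon para to C9. Lone pairs on the oxygens of those two substituted carbons should then add some stabilisation. The forecaster judged the methyl radical weakly nucleophilic, so it should gain no polar help from an electron-rich ring. Attack between two substituents should also carry a small penalty, although the forecaster thought the oxygen groups small. These effects should largely cancel, and the barrier should lie close to that for methyl addition to an unsubstituted benzene ring, perhaps slightly lower. The forecaster argued that a purely electronic energy counted from separated species should fall a little below typical activation energies for this class.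

And how long should the new bond be at the transition state? The forecaster pictured an early transition state, with C9 only beginning to pyramidalize and the methyl group nearly planar. The forecaster expected C9-C8 to be long in that structure. The forecaster argued that the energy released gave no reason to move much from that length.

Before any number, what has to be known about its source? Gas-phase electronic energy is meant, measured from the separate molecules. A neural network potential named OrbMol v2 supplied both energies and geometries.

How high is the climb? The addition faces a 7.7 kcal/mol barrier, and the blind forecast of 7.5 kcal/mol for the barrier ended up 0.2 kcal/mol too low. What of the energy of the whole step? The computation gives a reaction energy of -19.0 kcal/mol between the isolated, relaxed molecules of both sides. At this level the step is downhill, so the guess that the lost aromatic stabilisation would be repaid only in part did not hold. A single initial conformer stands behind the barrier.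

Now the geometry. C9 has two ring neighbours, and the aromatic ring shows a C6-C9 distance of 1.39 Å at the path's start and C9-C4 measuring 1.38 Å at the reactant end. On the other side of the reaction stand C9-C8 measuring 1.54 Å in the path's last minimum, C6-C9 measuring 1.50 Å at the product end and C9-C4 measuring 1.49 Å at the end of the path. What lies between these two pictures? The optimised saddle structure has C6-C9 of length 1.42 Å at the saddle point and C9-C4 measuring 1.40 Å at the saddle point. The new bond appears as C9-C8 measuring 2.19 Å in the transition state, and the guess of 2.29 Å for C9-C8 turned out 0.10 Å too long. The potential imitates ωB97M-V with def2-TZVPD. To agree with DFT on similar steps, the energy of the separated reactants was raised by four tenths of a kcal/mol.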